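The forecaster saw the structures and the bonds that change, together with the level and the medium, and it saw no number of the calculation. The step as drawn is `CCC[C:6](/[CH:4]=[N:3]/C)=[C:5](\C)[CH3:8]>>CCC/[C:6](=[CH:4]/[NH:3]C)[C:5](C)=[CH2:8]`. As drawn, from left to right, this step is a [1,5] sigmatropic shift of hydrogen from a methyl group, cis to the imine carbon and facing the lone pair of nitrogen, to the nitrogen of a 1-azadiene, giving a dienamine.

The drawing fixes the bookkeeping. H8 is one of the three hydrogens on the methyl carbon C8, which is attached to C5. H8-C8 breaks and H8-N3 forms. C8-C5 rises to a double bond, and C6-C4 also rises to a double bond. C5-C6 drops to a single bond, and C4-N3 drops to a single bond as well. C5 carries a second methyl group, C6 carries a propyl chain, and N3 carries a methyl group; these groups keep their bonds on both sides of the arrow. No formal charge is drawn on either side.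

The forecaster reasoned from hydrogen shifts of this type in all-carbon pentadienes. Nitrogen as the receiving atom should lower the barrier somewhat, because its lone pair was expected to accept a hydrogen in flight more readily than carbon. The shorter carbon-nitrogen bond should also let the array compress more easily. The alkyl groups on C5 and C6 and the methyl group on N3 were expected to help only mildly. The forecaster concluded that the barrier would lie somewhat under the all-carbon value.

For the saddle point, the hydrogen should be shared between C8 and N3. The forecaster argued that a nitrogen-hydrogen bond would be intrinsically the shorter kind, so the forming bond should be a little shorter than the breaking one. Both partial bonds were expected to stretch by comparable fractions, and the step should be close to thermoneutral. The forecaster inferred a transition state lying centrally between reactant and product.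

Now to the calculation, and to the energies. Here, unless something else is named, an energy here is an electronic energy at PBE0-D3(BJ)/def2-TZVP on geometries from B3LYP-D3(BJ)/def2-SVP in the gas phase and a barrier is counted from the minimum at the reactant end of the path. The optimised saddle point has a single imaginary frequency of 1772i cm-1, and the path runs in one stage. How high is the climb? The calculation gives a 24.7 kcal/mol barrier at PBE0-D3(BJ)/def2-TZVP//B3LYP-D3(BJ)/def2-SVP in the gas phase, in electronic energy, above the minimum at the reactant end of the path. The blind forecast of 32.0 kcal/mol for the barrier in electronic energy above the minimum at the reactant end of the path at PBE0-D3(BJ)/def2-TZVP//B3LYP-D3(BJ)/def2-SVP in the gas phase turned out 7.3 kcal/mol too high. Past the saddle point comes the product, with a 3.1 kcal/mol reaction energy at PBE0-D3(BJ)/def2-TZVP//B3LYP-D3(BJ)/def2-SVP in the gas phase, in electronic energy, between the minima at the two ends of the path. At this level and between these minima, the step lies on the uphill side of the forecast that it would be close to thermoneutral.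

Next come the lengths of the two bonds to the moving hydrogen. The carbon side of the transfer starts from H8-C8 at 1.10 Å at the reactant end of the path. The optimised geometry then has H8-C8 at 1.41 Å at the transition state. The forecast of 1.40 Å for H8-C8 turned out 0.01 Å too short, which counts as a hit. The nitrogen side shows H8-N3 at 1.30 Å. The forecast of 1.35 Å for H8-N3 turned out 0.05 Å too long, which counts as a hit. The transfer closes with H8-N3 at 1.02 Å at the product end of the path.

Lengths alone leave the electronic picture open, so bond orders and charges come next. Here, the bond orders are of Wiberg's kind, in the IAO basis and the charges are IAO charges, at B3LYP-D3(BJ)/def2-SVP. The two bonds to the moving hydrogen carry a bond order of 0.45 for H8-N3 at the transition state and a bond order of 0.43 for H8-C8. The heavy-atom skeleton carries a bond order of 1.32 for C8-C5 and a bond order of 1.32 for C6-C4. It also carries a bond order of 1.42 for C5-C6 and a bond order of 1.53 for C4-N3.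

The charges are best read atom by atom. H8 carries a charge of 0.15 e on H8 at the reactant end of the path, then a charge of 0.22 e on H8 at the transition state. C8 carries a charge of -0.39 e on C8 at the reactant end of the path, then a charge of -0.47 e on C8 at the transition state. N3 carries a charge of -0.28 e on N3 at the reactant end of the path, then a charge of -0.27 e on N3 at the transition state.

The motion at the saddle point divides between the two bonds: H8-N3 makes up 51% of the stretching of the two forming and breaking bonds in the imaginary mode, and H8-C8 makes up 49% of the stretching of the two forming and breaking bonds in the imaginary mode. How far have these bonds come? H8-N3 stands at 51% of its change in bond order at the transition state, and H8-C8 stands at 55% of its change in bond order. On average the two forming and breaking bonds stand at 53% of their change in bond order. The calculation also assigns a synchronicity of 0.97 at the transition state. At the transition state, H8-C8 and H8-N3 are about equally far along. Concerning the place of the saddle point along the path, the blind forecast that the transition state would be central holds: the saddle point is central.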